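`C/N=[C:4](/N)[C:5](=[O:3])[CH:8](C)C`

Groups first. C5 is a ketone carbon: it holds O3 by a double bond and stands between C4 and C8. C4 carries an amino group and a double bond to a nitrogen bearing a methyl group. C8 is a methine carbon with one hydrogen and two methyl groups, which makes it the central carbon of an isopropyl group on the ketone. The step as drawn: `C/N=[C:4](/N)[C:5](=[O:3])[CH:8](C)C>>[O+:3]#[C-:5].C/N=[C:4](/N)[CH:8](C)C`. In this step a carbon-carbon bond forms, two carbon-carbon bonds break and a carbon-oxygen double bond becomes a triple bond; the steps of its class, steps that start from one molecule, taken from two public data sets and computed anew, all share this pattern of bonds between the same elements. The sorting looks at the changing bonds and at which of them share an atom, at nothing beyond in the molecule; the members hold up to 10 non-hydrogen atoms.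

The reactant is one open-chain molecule, and the carbon that leaves is the ketone carbon. C5 has two carbon neighbours, and it parts from both: C8-C5 breaks and C5-C4 breaks. In the same step C8-C4 forms. C5-O3 is drawn double in the reactant and triple in carbon monoxide. At the saddle point C4, C5 and C8 form a three-membered ring, and O3 lies outside that ring. Two molecules come out of the step. One is carbon monoxide, built from C5 and O3 alone, with a formal negative charge on C5 and a formal positive charge on O3. The other is an amidine in which the new C8-C4 bond puts the isopropyl group directly on C4.

One level throughout, B3LYP-D3(BJ)/def2-SVP, geometries and harmonic frequencies included; 298.15 K, an ideal gas at 1 atm; in this class one molecule passes through the saddle point; each barrier is taken from the minimum at the reactant end of the path. Zero-point energy, thermal enthalpy and entropy all change on the way up; the first two changes, and minus the temperature times the third, make the electronic barrier a free energy of activation. -2.0 kcal/mol: that is the correction of this step, whose barrier is 78.4 kcal/mol in electronic energy and 76.4 kcal/mol in free energy. Counted over 36 of the class's steps, the correction has a median of -3.1 kcal/mol; the middle four fifths reach from -4.4 kcal/mol to -2.2 kcal/mol; the step told here lies over that range. An estimate for a further step of the class: its electronic barrier with 3.1 kcal/mol taken off, give or take 1.3 kcal/mol; at least four counted steps in five bear that out. For this step the median correction gives 75.3 kcal/mol, the computed barrier 76.4 kcal/mol: a gap of 1.1 kcal/mol, inside the margin; the margin is the longer of that range's two sides from the median, so a step beyond the end nearer the median can still lie inside it. With the geometries unchanged, a better level, ωB97M-V/def2-TZVP, gives this step an electronic barrier of 86.7 kcal/mol.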